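In `COC(OC)[C:1]#[N+:9][S-:3].C[C:6]#[C:7]C=O>>COC(OC)[c:1]1[n:9][s:3][c:7](C=O)[c:6]1C`, the reacting atoms carry their groups as follows. C1, the carbon of the nitrile sulfide, bears a dimethoxymethyl group: one carbon with two methoxy groups and one hydrogen. Next to C1 stands N9, with its formal positive charge, and at the end of the chain sits S3, with its formal negative charge. Neither of these two atoms carries a further group. On the other molecule, C6 bears a methyl group and C7 bears a formyl group, and these two carbons are joined by a triple bond.

What has to happen can be read from the two sides. On the right, C1 is bonded to C6 and S3 to C7, so C1-C6 forms and S3-C7 forms. The atoms C1, N9, S3, C7 and C6 make up a ring of five atoms. The methyl group and the formyl group stand on neighbouring ring carbons, and the dimethoxymethyl group remains on C1.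

As drawn, from left to right, this step is a 1,3-dipolar cycloaddition of a nitrile sulfide to an alkyne.

Where does the geometry come from? The saddle point and the minima on both sides were optimised at B3LYP-D3(BJ)/def2-SVP, and every other level named below is a single point on those geometries. Two questions are open. What does going to another level do to the barrier, and what does the barrier come to at each level? What follows is electronic energy at B3LYP-D3(BJ)/def2-SVP in the gas phase wherever nothing else is named, with each barrier counted from the separated molecules.

Take the shifts, beginning with the level that keeps the basis set of the geometry's own level and changes the functional. Set against B3LYP-D3(BJ)/def2-SVP, PBE0-D3(BJ)/def2-SVP//B3LYP-D3(BJ)/def2-SVP moves the barrier, counted from the separated molecules, by 0.1 kcal/mol, which counts as about the same, both in electronic energy in the gas phase. The next level keeps that functional and changes the basis set. Set against B3LYP-D3(BJ)/def2-SVP, PBE0-D3(BJ)/def2-TZVP//B3LYP-D3(BJ)/def2-SVP raises the barrier, counted from the separated molecules, by 3.2 kcal/mol, both in electronic energy in the gas phase. The level after it keeps that basis set and changes the functional. Set against B3LYP-D3(BJ)/def2-SVP, M06-2X/def2-TZVP//B3LYP-D3(BJ)/def2-SVP raises the barrier, counted from the separated molecules, by 7.0 kcal/mol, both in electronic energy in the gas phase. The remaining level changes both. Set against B3LYP-D3(BJ)/def2-SVP, ωB97X-D/6-311+G(d,p)//B3LYP-D3(BJ)/def2-SVP raises the barrier, counted from the separated molecules, by 7.5 kcal/mol, both in electronic energy in the gas phase.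

What, then, are the barriers themselves, in the same order? The starting number is a barrier of 3.5 kcal/mol in electronic energy above the separated molecules at B3LYP-D3(BJ)/def2-SVP in the gas phase. Beside it the step has a barrier of 3.4 kcal/mol in electronic energy above the separated molecules at PBE0-D3(BJ)/def2-SVP//B3LYP-D3(BJ)/def2-SVP in the gas phase. Then comes a barrier of 6.7 kcal/mol in electronic energy above the separated molecules at PBE0-D3(BJ)/def2-TZVP//B3LYP-D3(BJ)/def2-SVP in the gas phase. The step next shows a barrier of 10.5 kcal/mol in electronic energy above the separated molecules at M06-2X/def2-TZVP//B3LYP-D3(BJ)/def2-SVP in the gas phase. The last number for this saddle point is a barrier of 11.1 kcal/mol in electronic energy above the separated molecules at ωB97X-D/6-311+G(d,p)//B3LYP-D3(BJ)/def2-SVP in the gas phase.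

One question remains: how far apart in energy do the two sides of the step lie at these same levels? The starting number is a -86.2 kcal/mol reaction energy in electronic energy between the separate, relaxed molecules of the two sides at B3LYP-D3(BJ)/def2-SVP in the gas phase. Beside it the step has a -96.1 kcal/mol reaction energy in electronic energy between the separate, relaxed molecules of the two sides at PBE0-D3(BJ)/def2-SVP//B3LYP-D3(BJ)/def2-SVP in the gas phase. Then comes a -93.8 kcal/mol reaction energy in electronic energy between the separate, relaxed molecules of the two sides at PBE0-D3(BJ)/def2-TZVP//B3LYP-D3(BJ)/def2-SVP in the gas phase. The step next shows a -84.4 kcal/mol reaction energy in electronic energy between the separate, relaxed molecules of the two sides at M06-2X/def2-TZVP//B3LYP-D3(BJ)/def2-SVP in the gas phase. The last number for these two sides is a -87.1 kcal/mol reaction energy in electronic energy between the separate, relaxed molecules of the two sides at ωB97X-D/6-311+G(d,p)//B3LYP-D3(BJ)/def2-SVP in the gas phase.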